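`C[C@H:7]1[CH:1]=[C:5](C(=O)C(F)(F)F)[CH2:3][S:2]1(=O)=O`

Two bonds have to break, C7-S2 and C3-S2, and in the same step C7-C1 rises to a double bond, C5-C3 rises to a double bond and C1-C5 drops to a single bond. As drawn, no bond forms between atoms that were apart: the carbon skeleton stays in one piece, and what changes along it is where the double bonds lie.

The starting material is `C[C@H:7]1[CH:1]=[C:5](C(=O)C(F)(F)F)[CH2:3][S:2]1(=O)=O`. It is a five-membered ring of four carbons and one sulfur, with two oxygens double-bonded to the sulfur and one carbon-carbon double bond in the ring.

Going round from the sulfur, S2 carries C7, a saturated ring carbon with one hydrogen and a methyl group. This is the one stereogenic centre of the molecule. C7 is joined to C1, a ring carbon with one hydrogen. C1 is joined to C5, which has no hydrogen and carries a ketone carbonyl, and that carbonyl in turn bears a trifluoromethyl group. C5 is joined to C3, a methylene, and C3 closes the ring back to S2.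

Two molecules come out. The sulfur leaves with both its oxygens as sulfur dioxide, `O=S=O`. What remains is the open-chain diene `[CH2:3]=[C:5](/[CH:1]=[CH:7]/C)C(=O)C(F)(F)F`, with its four carbons in the row C3, C5, C1, C7. C3 is now a terminal methylene. C5 keeps the trifluoromethyl ketone, which therefore ends up on an inner carbon of the diene. C1 keeps its hydrogen. C7 keeps its hydrogen and its methyl group, which therefore ends up on the other end of the diene. The stereogenic centre at C7 is gone, and the new double bond at C7 is drawn with the methyl group and C5 on opposite sides.

A card of this reaction's class is counted over 36 reactions that we have computed ourselves, each with a path that joins its two ends; each is, as drawn, a cheletropic loss of sulfur dioxide from a 3-sulfolene to a diene; all of them are computed here along the path that forms the new stereogenic double bond in the (E) form, start from a 3-sulfolene with groups at position 2 or 5 and at position 3 or 4, and vary in the group on a double-bond carbon of 3-sulfolene, with a fixed methyl group on the saturated ring carbon on the far side of the double bond. The level is ωB97M-V/def2-TZVP//B3LYP-D3(BJ)/def2-SVP in the gas phase, the energies are electronic, and a barrier counts from the minimum at the reactant end of the path. From 31.3 kcal/mol to 33.3 kcal/mol run the middle eight tenths of the card's barriers; the median of all is 32.4 kcal/mol. Tried on its own members, each left out in turn, the median of the others misses the calculated barrier by 0.7 kcal/mol on the mean; 97% of these estimates lie within two kcal/mol. Left out in its turn, this reaction is given 32.5 kcal/mol. Computed for this reaction itself, the barrier is 31.8 kcal/mol. That lies inside the span of the card's middle eight tenths. At 0.7 kcal/mol too high, the estimate's miss is about as large as the card's mean error of 0.7 kcal/mol. At the saddle point, for C7-S2 the card's middle eight tenths run from 2.42 Å to 2.48 Å, the card's estimate is 2.45 Å, the calculated length 2.47 Å; for C3-S2 the card's middle eight tenths run from 2.10 Å to 2.20 Å, the card's estimate is 2.14 Å, the calculated length 2.20 Å. The saddle point is central, judged by how far the bond changes have come.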